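The forecaster could see the drawn structures and the bonds that change, and every number of the calculation stayed hidden from it. The step as drawn is `C[S@+:4]([CH2:2][CH:8]=[CH2:9])[CH-:1]c1ccc(C#N)cc1>>C[S:4][C@@H:1](c1ccc(C#N)cc1)[CH2:9][CH:8]=[CH2:2]`.

The step drawn here, read from left to right, is a [2,3]-sigmatropic rearrangement of an allylic sulfonium or ammonium ylide.

Reading the left side, S4 bears the formal positive charge and holds three carbon groups: a methyl group, the allyl chain through C2, and C1. That last carbon bears the formal negative charge and a para-cyanophenyl ring. The allyl chain runs from C2 through C8 to C9, with the double bond between C8 and C9, and C9 is the free end that must meet C1. On the right side, C9-C1 forms and C2-S4 breaks, while C8-C2 rises to a double bond and C9-C8 drops to a single bond. S4 ends as a neutral sulfide sulfur holding the methyl group and C1.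

From these structures the forecaster reasoned that the change from a charged ylide to a neutral sulfide with a new carbon-carbon bond should be strongly downhill. The forecaster thought the cyano-bearing ring would delocalize the electron pair on C1. That delocalization should slow the attack and should keep the barrier from being tiny. For C2-S4 the forecaster expected a stretch that would stop short of complete rupture. The forecaster reasoned that C9-C1 should still be long, since a delocalized C1 would approach the alkene end loosely. With both bonds expected to be long, the forecaster concluded that the transition state would be early.

The geometry comes next, beginning with the bond that breaks. In the calculation the path opens with C2-S4 measuring 1.93 Å at the reactant end of the path and reaches C2-S4 measuring 2.40 Å at the transition state. The forecast of 2.35 Å for C2-S4 is 0.05 Å shorter than the calculated value and counts as a hit.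

The new bond has its final form as C9-C1 measuring 1.53 Å at the product end of the path, and the optimised structure of the saddle point region has C9-C1 measuring 2.75 Å at the transition state. As to this distance, the forecast of 2.30 Å for C9-C1 is 0.45 Å shorter than the calculated value.

Lengths give one view of the structure, and the electron distribution gives another. Bond orders are Wiberg bond orders in the IAO basis and charges are IAO charges, at B3LYP-D3(BJ)/def2-SVP. The two bonds that the drawing marks as breaking and forming show a C2-S4 bond order of 0.36 at the transition state and a C9-C1 bond order of 0.19. Within the allyl chain the computed structure has a C8-C2 bond order of 1.34 and a C9-C8 bond order of 1.65. Sulfur goes from a charge of 0.70 e on S4 at the reactant end of the path to a charge of 0.47 e on S4 at the transition state. The ylide carbon goes from a charge of -0.55 e on C1 at the reactant end of the path to a charge of -0.41 e on C1 at the transition state.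

What remains for the structure is the course of the bond changes. Along the path the bonds change in one stage, and along the path C2-S4 changes before C9-C1. C2-S4 has covered 52% of the way to its product bond order at the transition state, and C9-C1 has covered 18% of the way to its product bond order. On average the two forming and breaking bonds stand at 35% of their change in bond order. On the position of the saddle point along the path, the blind forecast that the transition state would be early holds: the transition state is early.

Energies come at the end of this account, with the two ends of the step compared ahead of the climb between them. The setting, unless another is named: free energy (low modes after Grimme, 1 atm), ωB97M-V/def2-TZVP//B3LYP-D3(BJ)/def2-SVP, the gas phase, with a barrier measured from the reactant at its lowest located minimum. Between the two ends the calculation places a -45.7 kcal/mol reaction energy in free energy (low modes after Grimme, 1 atm) between the reactant and the product, each at its lowest located minimum at ωB97M-V/def2-TZVP//B3LYP-D3(BJ)/def2-SVP in the gas phase. For the climb itself, with the saddle point and the minima on both sides kept as optimised at B3LYP-D3(BJ)/def2-SVP, the barrier in free energy (low modes after Grimme, 1 atm) above the reactant at its lowest located minimum in the gas phase comes to 5.4 kcal/mol at B3LYP-D3(BJ)/def2-SVP, 7.0 kcal/mol at B3LYP/6-31G(d), 9.1 kcal/mol at M06-2X/6-31G(d), 9.9 kcal/mol at ωB97X-D/def2-SVP and 12.3 kcal/mol at ωB97M-V/def2-TZVP. The blind forecast of 16.0 kcal/mol for the barrier in free energy (low modes after Grimme, 1 atm) above the reactant at its lowest located minimum at ωB97M-V/def2-TZVP//B3LYP-D3(BJ)/def2-SVP in the gas phase lies 3.7 kcal/mol over the calculated value.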